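`N#C[C:11]1=[C:4](C#N)[C@:2]2(C(F)(F)F)[CH:9]=[CH:7][C@H:1]1[CH2:6][CH2:3]2`

How does this bicyclic molecule lose its two-carbon bridge, and how high is the climb?

Let us begin with what the drawing shows. C2 carries the trifluoromethyl group and is bonded to C3 of the bridge, to C4 and to C9. C4 and C11 each carry a cyano group, and a double bond joins them. C1 carries one hydrogen and is bonded to C6 of the bridge, to C11 and to C7. A further double bond joins C7 and C9. The step as drawn is `N#C[C:11]1=[C:4](C#N)[C@:2]2(C(F)(F)F)[CH:9]=[CH:7][C@H:1]1[CH2:6][CH2:3]2>>N#C[c:11]1[c:4](C#N)[c:2](C(F)(F)F)[cH:9][cH:7][cH:1]1.[CH2:6]=[CH2:3]`. C2-C3 and C1-C6 break. C6-C3 rises to a double bond, and C1, C11, C4, C2, C9 and C7 make up the ring of the arene.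

The step drawn here, read from left to right, is a retro-Diels-Alder loss of an alkene from a bicyclooctadiene to an arene.

Here is what one would expect from the structures alone. The forecaster reasoned that both bonds would lengthen in a single pericyclic transition state with no intermediate. The forecaster expected C2-C3 to run ahead of C1-C6 because partial radical character at the quaternary C2 would be shared toward C4, a mistaken premise, since C4 is the middle carbon of an allyl unit and the sharing would be with C11 and C7. The forecaster judged that the products would lie far below the reactant, so the transition state should come early and resemble the reactant. The forecaster reasoned that the cyano groups and the bridgehead bearing the trifluoromethyl group should lower the barrier somewhat from the unsubstituted case.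

Now to the calculation. The level is B3LYP-D3(BJ)/def2-SVP in the gas phase and the energies are given in electronic energy, unless something else is named; a barrier is counted from the minimum at the reactant end of the path. Bond orders are Wiberg bond orders in the IAO basis and charges are IAO charges.

Watch the pairs C2-C3 and C1-C6 on the path: 25% into the stretch of the path in which the bonds change, the electronic energy at B3LYP-D3(BJ)/def2-SVP in the gas phase stands at 23.8 kcal/mol above the minimum at the reactant end of the path; C2-C3 is 1.94 Å long (bond order 0.70), C1-C6 is 1.89 Å long (0.74).

Where does the transition state lie? The transition state comes at 46% of the stretch of the path in which the bonds change. The blind forecast that the transition state would be early does not hold: judged by how far the bond changes have come at the transition state, 53% on average (under 40% early, over 60% late), the transition state is central; the per cent of the stretch says where it lies on the way, which is another measure.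

How high is that point? The calculation gives a 38.0 kcal/mol barrier in electronic energy above the minimum at the reactant end of the path at ωB97M-V/def2-TZVP//B3LYP-D3(BJ)/def2-SVP in the gas phase. The path itself has a 31.2 kcal/mol barrier in electronic energy above the minimum at the reactant end of the path at B3LYP-D3(BJ)/def2-SVP in the gas phase. The blind forecast of 35.0 kcal/mol for the barrier in electronic energy above the minimum at the reactant end of the path at B3LYP-D3(BJ)/def2-SVP in the gas phase lies 3.8 kcal/mol over the calculated value.

As for the shape of the path, the blind forecast that the path would run in one stage holds: the path runs in one stage.

Do the two breaking bonds change together or one after the other? C2-C3 is half changed at 43% of the stretch of the path in which the bonds change, and C1-C6 is half changed at 44% of that stretch. C2-C3 and C1-C6 are about equally far along at the transition state. Turning to the sequence: the blind forecast that C2-C3 would change before C1-C6 along the path stays open: the calculation does not settle it.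

Go on along the path to the same pairs, C2-C3 and C1-C6: 50% into the stretch of the path in which the bonds change, the electronic energy at B3LYP-D3(BJ)/def2-SVP in the gas phase stands at 30.9 kcal/mol above the minimum at the reactant end of the path; C2-C3 is 2.19 Å long (bond order 0.37), C1-C6 is 2.16 Å long (0.39).

At 50% of that stretch the path is not yet at its end: the energy there lies 29.9 kcal/mol above the minimum at the product end of the path. The step has a reaction energy of 1.0 kcal/mol in electronic energy between the minima at the two ends of the path at B3LYP-D3(BJ)/def2-SVP in the gas phase. At this level and between these minima, the products lie slightly above the reactant, not far below it as the forecaster had guessed.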